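On the left of `c1ccc(O[C:1]2=[CH:4][CH2:6]O[CH2:7]2)cc1>>c1ccc(O[c:1]2[cH:4][cH:6]o[cH:7]2)cc1.[H][H]` a phenoxy group sits on C1, and C1 carries the ring double bond to C4. C6 and C7 flank the ring oxygen; each is a saturated carbon and carries a hydrogen that leaves, H6 on C6 and H7 on C7. C7 is bonded to C1 and C6 to C4, which gives one chain of four carbons from C6 through C4 and C1 to C7. The step drawn here, read from left to right, is a loss of dihydrogen from a five-membered ring (a 1,4-elimination across the ring). H7-H6 forms while the C6-H6 and H7-C7 bonds break. C4-C6 and C7-C1 each rise to a double bond, and C1-C4 drops to a single bond. The ring of the product is a furan with the phenoxy group still in place, and the second product is molecular hydrogen.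

From the structures, forming the furan ring should pay back only a small gain. The forecaster mistakenly judged the trade of two carbon-hydrogen bonds for one hydrogen-hydrogen bond and one new carbon-carbon pi bond to be roughly a wash, when such a trade is by itself well uphill. It concluded that the step should be uphill in electronic energy. The forecaster reasoned that both carbon-hydrogen bonds would have to stretch while the two hydrogens came within bonding distance. It pictured a tight transition state. It expected a less rewarding product to put the furan case above a carbocyclic diene. The phenoxy group should enrich the developing pi system slightly and should do little for the climb.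

Barriers are counted from the reactant at its lowest located minimum; unless something else is named they are given in electronic energy, in the gas phase, at ωB97M-V/def2-TZVP//B3LYP-D3(BJ)/def2-SVP. The calculation gives a barrier of 55.9 kcal/mol in electronic energy above the reactant at its lowest located minimum at ωB97M-V/def2-TZVP//B3LYP-D3(BJ)/def2-SVP in the gas phase for this loss of two hydrogens. The blind forecast of 52.0 kcal/mol for the barrier in electronic energy above the reactant at its lowest located minimum at ωB97M-V/def2-TZVP//B3LYP-D3(BJ)/def2-SVP in the gas phase lies 3.9 kcal/mol under the calculated value.

The same saddle point can be quoted in several ways. The first correction brings a barrier of 51.4 kcal/mol in electronic energy with zero-point energy above the reactant at its lowest located minimum at ωB97M-V/def2-TZVP//B3LYP-D3(BJ)/def2-SVP in the gas phase. The next rung of the ladder holds a barrier of 50.8 kcal/mol in enthalpy above the reactant at its lowest located minimum at ωB97M-V/def2-TZVP//B3LYP-D3(BJ)/def2-SVP in the gas phase.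

The free energy of activation is the difference in free energy between the transition state and the reactant, the quantity that enters the rate constant of a step. For this ring the climb comes out as a barrier of 52.7 kcal/mol in free energy (harmonic, 1 atm) above the reactant at its lowest located minimum at ωB97M-V/def2-TZVP//B3LYP-D3(BJ)/def2-SVP in the gas phase. Going from electronic energy to free energy (harmonic, 1 atm) at B3LYP-D3(BJ)/def2-SVP in the gas phase lowers the barrier, counted from the reactant at its lowest located minimum, by 3.2 kcal/mol. Handling the low modes apart brings a barrier of 52.2 kcal/mol in free energy (low modes after Grimme, 1 atm) above the reactant at its lowest located minimum at ωB97M-V/def2-TZVP//B3LYP-D3(BJ)/def2-SVP in the gas phase. Moving the standard state brings a barrier of 52.7 kcal/mol in free energy (harmonic, 1 M) above the reactant at its lowest located minimum at ωB97M-V/def2-TZVP//B3LYP-D3(BJ)/def2-SVP in the gas phase. With both changes in place the step shows a barrier of 52.2 kcal/mol in free energy (low modes after Grimme, 1 M) above the reactant at its lowest located minimum at ωB97M-V/def2-TZVP//B3LYP-D3(BJ)/def2-SVP in the gas phase.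

The step leads on to the furan and molecular hydrogen. Its end stands at a reaction energy of 16.8 kcal/mol in electronic energy between the minima at the two ends of the path at ωB97M-V/def2-TZVP//B3LYP-D3(BJ)/def2-SVP in the gas phase. The same span is also quoted as a reaction energy of 14.7 kcal/mol in electronic energy between the minima at the two ends of the path at B3LYP-D3(BJ)/def2-SVP in the gas phase. A third figure for the step is a reaction energy of 18.0 kcal/mol in electronic energy between the separate, relaxed molecules of the two sides at ωB97M-V/def2-TZVP//B3LYP-D3(BJ)/def2-SVP in the gas phase. The blind forecast of 15.0 kcal/mol for the reaction energy in electronic energy between the separate, relaxed molecules of the two sides at ωB97M-V/def2-TZVP//B3LYP-D3(BJ)/def2-SVP in the gas phase lies 3.0 kcal/mol under the calculated value.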